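Start with what forms and what breaks in this gold step: `[Au+:3]<-1(<-[C:2](#[C:4]1c1ccc(Nc2cc3NC(/C(c3cc2)=C\c2[nH]ccc2)=O)cc1[NH2:1])C)<-[P:5](c1ccccc1)(C)C>>[Au:3](<-[P:5](C)(C)c1ccccc1)[C:4]1=[C:2]([NH2+:1]c2cc(Nc3cc4NC(/C(=C\c5ccc[nH]5)c4cc3)=O)ccc12)C`. In the drawing C2-N1 forms, and Au3-C2 breaks. OrbMol v2 (a neural network potential) provided both geometries and energies. At the start Au3 holds dimethylphenylphosphine. Gold also sits side-on on the alkyne, whose C2 end carries a methyl group and whose C4 end carries a benzene ring. On that ring, the carbon next to the alkyne holds the free amine N1, and the carbon para to the alkyne holds a secondary amine. That amine links the ring to an oxindole, whose exocyclic alkene ends in a pyrrole. What happens here is the closure of a five-membered ring by a neighbouring heteroatom on a gold-bound alkyne. In the end form, gold sits on C4 alone with P5 still attached, N1 is an ammonium nitrogen bonded to C2, and the new ring completes an indole frame with the methyl group on C2. The complex is a cation with one charge, treated without a counterion.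

The drawing leaves several things open. How does gold share itself between C2 and C4 at the start, and when does it settle on C4? How far from C2 is N1 when the top of the climb is reached? Does the alkyne stay a triple bond up to that point? Does the line through phosphorus, gold and C4 stay straight once gold has settled?

Au3-C2 is 2.20 Å in the first minimum, 2.70 Å in the transition state and 3.05 Å in the second minimum. Au3-C4 comes to 2.11 Å at the saddle, against 2.41 Å in the first minimum and 2.07 Å in the second minimum. In the first minimum the angle Au3-C4-C2 is 65°, at the saddle point 104°, in the second minimum 126°. C2-N1 is 2.32 Å at the saddle and 1.52 Å in the second minimum. C4-C2 is 1.24 Å in the first minimum, 1.26 Å in the transition state and 1.33 Å in the second minimum. The angle P5-Au3-C4 is 176° at the saddle and 179° in the second minimum.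

Now the energies. OrbMol v2 was fitted to ωB97M-V/def2-TZVPD, and a small network trained at this level on similar steps corrected its electronic energies. Zero-point energy is left out of the electronic energies. Barriers count from the starting form, in gas-phase electronic energy, except where stated. Getting to the transition state takes a 15.3 kcal/mol barrier in electronic energy. The path started from a single initial conformer. The step ends 4.8 kcal/mol below its start in electronic energy. The end form carries an activation barrier of 20.1 kcal/mol in electronic energy for the way back. The thermal terms stem from the potential without the correction. With those terms the step costs a free energy barrier of 17.3 kcal/mol at 298 K and one atmosphere (low modes after Grimme), and in free energy at 298 K the end lies at 0.7 kcal/mol against the start.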